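`C=C[C:2]#[N+:9][O-:1].O=C/[CH:4]=[CH:7]/C(F)(F)F`

The nitrile oxide `C=C[C:2]#[N+:9][O-:1]` carries a vinyl group on its carbon C2, and its oxygen O1 stands at the other end of the dipole, beyond N9. Its partner is a trans enal with a formyl group on C4 and the varied group on C7. Two bonds form, C2-C7 and O1-C4, while C7-C4 drops to a single bond and C2-N9 to a double bond, and a ring of five atoms results. The one change lies in the enal: `O=C/[CH:4]=[CH:7]/C(F)(F)F` has a trifluoromethyl group on C7, and `O=C/C=C/c1ccco1` has a 2-furyl group there. Either group stands directly on a carbon that gains a bond, while the formyl group and the dipole are the same in both members.

The forecaster reasoned that the trifluoromethyl group would pull electron density inductively and lower the empty orbital of the enal. It expected C7 to stay ready to accept the dipole carbon, with no conjugation lost as C7 pyramidalized. The forecaster thought that the 2-furyl group would raise that orbital and donate density into C7. It also expected the conjugated reactant to give up part of its stabilization as C7 rehybridized. A turn of the flat ring should add a further distortion cost. The forecaster concluded that the trifluoromethyl member would have the lower barrier, and it guessed a figure for the gap.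

What follows is electronic energy at ωB97M-V/def2-TZVP on geometries from B3LYP-D3(BJ)/def2-SVP in the gas phase wherever nothing else is named, with each barrier counted from the separated molecules. The blind forecast that the trifluoromethyl member would have the lower barrier holds: the barrier in electronic energy above the separated molecules at ωB97M-V/def2-TZVP//B3LYP-D3(BJ)/def2-SVP in the gas phase for the 2-furyl member, 14.6 kcal/mol, is higher than that for the trifluoromethyl member, 10.1 kcal/mol. As for the size of the difference, the blind forecast of 3.0 kcal/mol for the gap by which the trifluoromethyl member would lie below the other, both barriers taken in electronic energy above the separated molecules at ωB97M-V/def2-TZVP//B3LYP-D3(BJ)/def2-SVP in the gas phase, came out 1.5 kcal/mol too small, which counts as a hit. With the 2-furyl group in place of the trifluoromethyl group on C7, the barrier in electronic energy above the separated molecules at ωB97M-V/def2-TZVP//B3LYP-D3(BJ)/def2-SVP in the gas phase of the 2-furyl member lies 4.5 kcal/mol above that of the trifluoromethyl member.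

What does the saddle point look like around the changed carbon? The bond to ask about is C2-C7, the new bond at the carbon that carries the varied group. C2-C7 at the transition state of the 2-furyl member, 2.08 Å, is shorter than that bond at the transition state of the trifluoromethyl member, 2.17 Å. The other new bond, O1-C4, joins the dipole oxygen to the carbon bearing the formyl group. Bond orders are Wiberg bond orders in the IAO basis, at B3LYP-D3(BJ)/def2-SVP. Around O1-C4, the two members are about the same in the O1-C4 distance, the mean share of their change in bond order that the two forming bonds have made and the synchronicity, all at the transition state. On the position along the path, the transition state is early in both members.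

The step ends in the five-membered rings of `C=C[C:2]1=[N:9][O:1][C@@H:4](C=O)[C@@H:7]1C(F)(F)F` and `C=C[C:2]1=[N:9][O:1][C@@H:4](C=O)[C@@H:7]1c1ccco1`. For the whole step, the reaction energy in electronic energy between the separate, relaxed molecules of the two sides at ωB97M-V/def2-TZVP//B3LYP-D3(BJ)/def2-SVP in the gas phase for the trifluoromethyl member, -47.0 kcal/mol, is lower than that for the 2-furyl member, -42.4 kcal/mol. Does the C2-C7 distance at the transition state go along with the barrier in this pair?

In this pair the lower barrier in electronic energy above the separated molecules at ωB97M-V/def2-TZVP//B3LYP-D3(BJ)/def2-SVP in the gas phase goes with the longer C2-C7 distance at the transition state.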